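How high is the barrier to turning the ring pair about its axis in each of these molecules? The answer starts at the drawing. Take first `C(C[n:6]1[c:4](-[c:1]2[cH:7]ccc[c:2]2[Cl:5])[n:3]nn1)Cn1cnc2c1c(c(Br)c(Br)c2Br)Br`, molecule A, where a tetrabrominated benzimidazole hangs on a methylene chain from a tetrazole ring, and that tetrazole carries a chlorophenyl ring at C4. Then take `c1(C(F)(F)F)[c:13]([c:10]([cH:14]cc1F)-[n:12]1[n:9]nn[c:11]1[CH2:15]c1cccnc1)Cl`, molecule B, where a tetrazole ring carries a pyridine ring through a methylene link at C11, and a benzene ring with chlorine, fluorine and trifluoromethyl groups at N12. The step, each time, is the passage of two joined aromatic rings through a common plane. In both drawings the axis joins a tetrazole ring to a benzene ring, and there the likeness at the moving part begins. They differ at the tetrazole end, where C1-C4 leaves from a ring carbon and N12-C10 leaves from a ring nitrogen. The source of both energies and geometries is the neural network potential OrbMol v2. The first task is to read which atoms flank each axis and what they carry. Of the four atoms beside the axis of molecule A, N6 bears a methylene carbon, N3 is bare, C2 bears a chlorine and C7 bears a hydrogen. In the flat form of molecule A C2 lines up with N3, and C7 with N6. As the rings turn, these neighbours go by each other in pairs. The angle between the two ring planes of molecule A goes from about 50° at the start to 7° at the saddle point and to about 50° at the end. Where C2 of molecule A passes N3, the nearest approach is Cl5···N3 at 2.86 Å. Barriers start from the starting form, as gas-phase electronic energy. The computation shows a climb of 9.1 kcal/mol to the saddle point for molecule A. A single starting conformer stands behind each barrier. Counted from the start, the final form of molecule A is 2.0 kcal/mol higher. The potential was fitted to ωB97M-V/def2-TZVPD. The same reading now goes to the other drawing. Around N12-C10 of molecule B, C11 bears a methylene carbon, N9 is bare, C13 bears a chlorine and C14 bears a hydrogen. The neighbours are the same in kind as before, with the methylene carbon now on a ring carbon in place of a ring nitrogen. At the saddle point C11 of molecule B faces C14 and N9 faces C13. At the saddle point the twist of one ring against the other of molecule B comes to 0°; it is about 70° at the start and about 75° at the end. On the edge where C11 of molecule B faces C14, the closest contact at the saddle point is H15···H14 at 1.97 Å. The energy profile has a saddle point 15.2 kcal/mol above the start for molecule B. The end minus the start of molecule B comes to 0.4 kcal/mol, and the two count as level. The barrier of molecule B is 6.1 kcal/mol higher than that of molecule A. The tetrabrominated benzimidazole belongs to molecule A alone, the pyridine ring and the fluorine atoms to molecule B alone. These molecules differ in more than the groups next to the axis. Each barrier above belongs to the passage with the pairings given for its drawing. Each molecule has one located transition state here, and more may exist.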